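Two reactions for these notes: `c1ccc([C:7]#[N+:9][CH2-:8])cc1.FC(F)(F)OC[C:4]#[CH:2]>>FC(F)(F)OC[C:4]1=[CH:2][C:7](c2ccccc2)=[N:9][CH2:8]1` and `c1ccc([C:7]#[N+:9][CH2-:8])cc1.FC(F)(F)C[C:4]#[CH:2]>>FC(F)(F)C[C:4]1=[CH:2][C:7](c2ccccc2)=[N:9][CH2:8]1`.

Taken from left to right as drawn, the one reaction is a 1,3-dipolar cycloaddition of a nitrile ylide to an alkyne and so is the other.

Same in both: the left-hand side holds a nitrile ylide and a terminal alkyne, and the ylide is the same molecule each time. It has a phenyl ring on C7, which is triple-bonded to N9, a formal plus on N9 and a formal minus on the methylene end C8. The alkyne has its triple bond between C2, which carries the hydrogen, and C4. The right-hand side is a single molecule, a five-membered ring with one nitrogen in it and no formal charges. Going round that ring: C4, C2, C7, N9, C8, back to C4. Two bonds form in each reaction: C7-C2 and C8-C4. No link between two atoms is gone outright. C2-C4 is drawn triple on the left and double on the right, and the carbon-nitrogen triple bond of the ylide is drawn double in the ring.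

Now the one change. In the trifluoromethoxy member, C4 carries a methylene carbon, and the trifluoromethoxy group hangs on that carbon through its oxygen. In the trifluoromethyl member, the trifluoromethyl group hangs on the same methylene through its carbon. On each side of each reaction that methylene stands between the group and C4, so the group is on no atom whose bonds change and next to none.

A reaction energy is, for both members, the difference between the separate, relaxed molecules of the two sides, left-hand side subtracted from right-hand side; the same structures, those optimised in the gas phase, are used in both media; two reaction energies within 1.0 kcal/mol of each other are too close to call; otherwise the more negative one is named as the lower; what is compared throughout is the electronic reaction energy at B3LYP-D3(BJ)/def2-SVP.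

The trifluoromethoxy member has a reaction energy of -96.7 kcal/mol in the gas phase, the trifluoromethyl member one of -95.6 kcal/mol: the trifluoromethoxy member is lower in reaction energy by 1.1 kcal/mol.

In a conductor-like polarizable continuum model of toluene the trifluoromethoxy member shows a reaction energy of -96.2 kcal/mol, the trifluoromethyl member one of -95.1 kcal/mol; the difference comes to 1.1 kcal/mol, and the lower value belongs to the trifluoromethoxy member.

On paper, the trifluoromethyl member's reaction forwards and the trifluoromethoxy member's backwards add up to an exchange, whose energy is the trifluoromethyl member's reaction energy less the trifluoromethoxy member's.

On going from the gas phase to the conductor-like model of toluene the reaction energy of the trifluoromethoxy member shifts by +0.5 kcal/mol, the one of the trifluoromethyl member by +0.5 kcal/mol; the difference is +1.1 kcal/mol both times: unchanged to the tenth.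

Within the class (175 counted pairs from 187 reactions), the median shift of a reaction energy is 0.6 kcal/mol in size, the median change of a difference 0.2 kcal/mol; eight in ten differences change by 0.3 kcal/mol or less; for the 99 pairs that can be ranked in the gas phase, the ranking in the conductor-like model of toluene is the same in 93, reversed in none and too close to call in 6; this pair is part of that count.

Given a further pair from this class, no correction is applied: the difference in the gas phase is taken over in the conductor-like model of toluene, and eight times out of ten that misses by 0.3 kcal/mol or less; in 93 of the 99 ranked pairs the lower member stays the same; the 0.2 kcal/mol of a difference compares with 0.6 kcal/mol for a reaction energy on its own: at least double; what is measured is the change of medium, not the error of the continuum model.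

The rule holds exactly here: the difference is the same to the tenth at both settings; the ranking is the same both times: the trifluoromethoxy member lies lower in the gas phase and in the conductor-like model of toluene.

How often such an estimate holds was counted on some computed cases of the class; for further cases it may hold less often.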